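`O=[CH:6]O.C=[C:7]=[O+:3][O-:5]`

Notes to self on the five-membered ring of reacting atoms at the saddle point: H6, C6, C7, O3, O5. Going round it: H6 sits on C6 in the acid, C6 meets C7, C7 carries O3, O3 carries O5, and O5 reaches back to H6.

The step is `O=[CH:6]O.C=[C:7]=[O+:3][O-:5]>>C=[C:7]([O:3][OH:5])[C:6](=O)O`. The reactants are `O=[CH:6]O` and `C=[C:7]=[O+:3][O-:5]`. As drawn, the second one has a formal positive charge on O3 and a formal negative charge on O5, with C7 double-bonded on both sides. In the product `C=[C:7]([O:3][OH:5])[C:6](=O)O` both formal charges are gone. Reading off the drawings: O5-H6 forms and C6-C7 forms, while C6-H6 breaks. C7-O3 drops to a single bond. What comes out is a hydroperoxide group on C7, with the carboxylic acid group now attached to that same carbon through C6, and the terminal methylene end left alone.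

The saddle point and the minima on both sides were optimised at B3LYP-D3(BJ)/def2-SVP, and every other level here is a single point on those geometries. Questions to keep open while reading on. How high is the barrier at the geometry's own level? What does each of the other levels give for the same step? What is the share of the dispersion term?

Bookkeeping before any energy: barriers are counted from the separated molecules; unless something else is named they are given in electronic energy, in the gas phase, at B3LYP-D3(BJ)/def2-SVP.

To start, the step has a barrier of 3.9 kcal/mol in electronic energy above the separated molecules at B3LYP-D3(BJ)/def2-SVP in the gas phase. Next on those geometries comes a barrier of 7.8 kcal/mol in electronic energy above the separated molecules at B3LYP/def2-SVP//B3LYP-D3(BJ)/def2-SVP in the gas phase. Moving on through the list, I get a barrier of 11.7 kcal/mol in electronic energy above the separated molecules at M06-2X/def2-TZVP//B3LYP-D3(BJ)/def2-SVP in the gas phase. The remaining entry is a barrier of 10.1 kcal/mol in electronic energy above the separated molecules at ωB97M-V/def2-TZVP//B3LYP-D3(BJ)/def2-SVP in the gas phase.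

Now the shifts, same order. On the dispersion term: at B3LYP-D3(BJ)/def2-SVP, in electronic energy, the D3(BJ) dispersion term lowers the barrier, counted from the separated molecules, by 3.9 kcal/mol. Then, in electronic energy in the gas phase, the change from B3LYP-D3(BJ)/def2-SVP to M06-2X/def2-TZVP//B3LYP-D3(BJ)/def2-SVP raises the barrier, counted from the separated molecules, by 7.8 kcal/mol. And to finish, in electronic energy in the gas phase, the change from B3LYP-D3(BJ)/def2-SVP to ωB97M-V/def2-TZVP//B3LYP-D3(BJ)/def2-SVP raises the barrier, counted from the separated molecules, by 6.2 kcal/mol.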